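`C[Si](C)(C)[C:1]([CH:2]=[CH2:8])=[CH2:9].N#C[C:4]#[C:6]C#N`

The ring where the bonds change has six atoms: C1, C2, C8, C4, C6 and C9. Note to self, the whole step as drawn: `C[Si](C)(C)[C:1]([CH:2]=[CH2:8])=[CH2:9].N#C[C:4]#[C:6]C#N>>C[Si](C)(C)[C:1]1=[CH:2][CH2:8][C:4](C#N)=[C:6](C#N)[CH2:9]1`. The step drawn here, read from left to right, is a Diels-Alder reaction with an alkyne as the dienophile.

Left side, two molecules. The diene `[CH2:8]=[CH:2][C:1](=[CH2:9])[Si](C)(C)C` is a four-carbon chain running C9, C1, C2, C8, with double bonds C1-C9 and C8-C2 joined through the single bond C2-C1. C8 and C9 are its two methylene ends, C2 bears one hydrogen, and C1 bears a trimethylsilyl group. The alkyne `N#C[C:4]#[C:6]C#N` has the triple bond C4-C6, with one cyano group on C4 and one on C6.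

Right side, one molecule: `C[Si](C)(C)C1=CCC(C#N)=C(C#N)C1`, a carbocycle with six ring atoms.

Two bonds form, C8-C4 and C9-C6, and each joins a methylene end of the diene to a cyano-bearing alkyne carbon. C8-C2 drops to a single bond, and C1-C9 drops to a single bond. C2-C1 rises to a double bond. C4-C6 drops from a triple to a double bond. No bond breaks outright in the drawing.

On the product side, the trimethylsilyl group stands on a carbon of the double bond C2-C1, and the two cyano groups stand on the carbons of the double bond C4-C6. C8 and C9 are now ring methylene carbons, and they keep the two double bonds apart.

Both reaction energies are taken between the separate, relaxed molecules of the two sides, the reactant side's energy being taken off the product side's; throughout this class two molecules become one; energies, geometries and harmonic frequencies alike come from B3LYP-D3(BJ)/def2-SVP, gas phase; each species counts as an ideal gas at 1 atm, 298.15 K. This step's reaction energy is -69.7 kcal/mol in electronic energy and -54.5 kcal/mol in free energy: a correction of +15.2 kcal/mol. The entropy term alone comes to +12.1 kcal/mol: the product is one molecule where two moved and turned freely, and that motion is now vibration; zero-point energy and thermal enthalpy make up the other +3.1 kcal/mol of the correction. Class aside, over 22,021 computed steps in which two molecules become one, none larger than 28 non-hydrogen atoms, the middle one of the corrections is +18.1 kcal/mol; four in five stay between +16.1 kcal/mol and +19.7 kcal/mol; for a similar step of a class not counted here: add 18.1 kcal/mol to its electronic reaction energy; margin 2.0 kcal/mol. The margin is too narrow for some kinds of joining, though, whose correction is only about 15 kcal/mol. The 121 steps counted for this class have their median correction at +16.6 kcal/mol, and four in five of the corrections lie between +15.6 kcal/mol and +19.0 kcal/mol; the step told here stands under that range. For a further step of the class: add 16.6 kcal/mol to its electronic reaction energy to obtain the one in free energy; margin 2.4 kcal/mol (how far that range reaches from its median); a margin here is on the correction alone, not on the reaction energy's own accuracy. On this step, by the count of molecules alone, -69.7 kcal/mol plus 18.1 kcal/mol gives -51.6 kcal/mol, 2.9 kcal/mol from the computed -54.5 kcal/mol: outside the count's margin of 2.0 kcal/mol. Worked with the class's median, -69.7 kcal/mol plus 16.6 kcal/mol comes to -53.1 kcal/mol, 1.4 kcal/mol from the computed -54.5 kcal/mol, inside the class's margin of 2.4 kcal/mol; the nearer estimate is the class's; since the class's margin is the longer side of the class's range, a step beyond the end nearer the median can still lie inside that margin.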